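`CCCC[S:3]CC.FC(F)(F)[C:4](=[O:5])[O:8][OH:1]`

I start with what is drawn. S3 sits between a butyl chain and an ethyl group. It has two carbon neighbours and no oxygen yet. O1 is the outer oxygen of the peroxide, and H1 sits on it. O8 joins O1 to C4. C4 bears the carbonyl oxygen O5 and a trifluoromethyl group. I write the step out: `CCCC[S:3]CC.FC(F)(F)[C:4](=[O:5])[O:8][OH:1]>>CCCC[S@:3](CC)=[O:1].FC(F)(F)[C:4]([OH:5])=[O:8]`.

The step drawn here, read from left to right, is an oxidation of a sulfide or thiophene at sulfur by a peracid.

The barrier is computed for the neutral sulfide and the neutral peracid in the gas phase, so it gives no rate, and this step alone does not show how a sulfide compares with its sulfoxide.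

Now the bookkeeping. S3-O1 forms. H1-O5 forms. O1-H1 breaks. O1-O8 breaks. That makes two bonds formed and two broken. C4-O5 drops to a single bond, and O8-C4 rises to a double bond. H1 has to travel from O1 to O5.

I take up what a forecaster expected from these structures. The forecaster reasoned that O1 would be the electrophilic site, with sulfur as the nucleophile. It expected the trifluoromethyl group to weaken the O1-O8 bond, so the barrier should be low. The forecaster judged that trading a weak oxygen-oxygen bond for a strong sulfur-oxygen bond should make the step strongly exothermic, and that the transition state would be early. It pictured a single transition state with sulfur close to O1 and the proton still on O1. It expected S3-O1 to change along the path before O1-O8. The forecaster thought that negative charge on O8 and O5 would then pull H1 across. That should give two stages on one path, oxygen transfer and then proton relocation.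

Now the calculation takes over. The setting, unless another is named: electronic energy, B3LYP-D3(BJ)/def2-SVP, the gas phase, with a barrier measured from the complex of the two partners. By bond order is meant the Wiberg bond order in the IAO basis.

Where does the transition state lie? The transition state comes at 14% of the stretch of the path in which the bonds change.

I fix my eye on S3-O1 and O1-O8 at that point. 14% into the stretch of the path in which the bonds change, the electronic energy at B3LYP-D3(BJ)/def2-SVP in the gas phase stands at 7.2 kcal/mol above the complex of the two partners; S3-O1 is 2.37 Å long (bond order 0.30), H1-O5 is 1.88 Å long (0.07), O1-H1 is 0.99 Å long (0.78), O1-O8 is 1.69 Å long (0.65).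

The blind forecast that the transition state would be early holds: the four forming and breaking bonds have made 14% of their change in bond order at the transition state, on average: by that measure (under 40% early, over 60% late) it is early; where it lies on the way, in per cent of the stretch, is another measure.

How high is the climb? The calculation gives a barrier of 13.3 kcal/mol at ωB97M-V/def2-TZVP//B3LYP-D3(BJ)/def2-SVP in the gas phase, in electronic energy, above the complex of the two partners. Beside it stands a barrier of 7.2 kcal/mol at B3LYP-D3(BJ)/def2-SVP in the gas phase, in electronic energy, above the complex of the two partners. The blind forecast of 9.0 kcal/mol for the barrier in electronic energy above the complex of the two partners at B3LYP-D3(BJ)/def2-SVP in the gas phase came out 1.8 kcal/mol too high, which counts as a hit.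

Do the bonds change together or one after the other? Along the path S3-O1 changes before O1-H1, and along the path O1-O8 changes before O1-H1. Along the path H1-O5 and O1-H1 change together.

As for S3-O1 against O1-O8, the blind forecast that S3-O1 would change before O1-O8 along the path stays open: the calculation does not settle it.

The forecast that the path would run in two stages does not hold: the path has a single stage.

Now H1, between O1 and O5. 100% into the stretch of the path in which the bonds change, the electronic energy at B3LYP-D3(BJ)/def2-SVP in the gas phase stands at 28.5 kcal/mol below the complex of the two partners; S3-O1 is 1.58 Å long (bond order 1.07), H1-O5 is 1.16 Å long (0.56), O1-H1 is 1.43 Å long (0.28), O1-O8 is 2.44 Å long (0.01).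

At 100% of that stretch the path is not yet at its end: the energy there lies 19.7 kcal/mol above the minimum at the product end of the path.

The step has a reaction energy of -48.2 kcal/mol at B3LYP-D3(BJ)/def2-SVP in the gas phase, in electronic energy, between the minima at the two ends of the path. The def2-SVP basis is too small for the bonds of oxidised sulfur. For steps of this kind the more reliable ωB97M-V/def2-TZVP puts the reaction energy about 10 kcal/mol lower than B3LYP-D3(BJ)/def2-SVP does, which would make it about -58 kcal/mol for this step.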